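`CC(=O)Oc1ccccc1-[c:5]1[n:8][n:3][n:2](C)[n:6]1>>CC(=O)Oc1ccccc1[C:5]#[N+:6][N-:2]C.[N:8]#[N:3]`

`C[n:2]1[n:3][n:8][c:5](-c2ccccc2-c2ccccc2)[n:6]1>>C[N-:2][N+:6]#[C:5]c1ccccc1-c1ccccc1.[N:3]#[N:8]`

Taken from left to right as drawn, the one reaction is a loss of dinitrogen from a 2-substituted tetrazole to a nitrile imine and so is the other.

Common to the acetoxy member and the phenyl member is the reacting core: a tetrazole, a five-membered ring of one carbon and four nitrogens, with a methyl group on a ring nitrogen and a benzene ring on the ring carbon. In both drawings the ring runs from C5 through N8, N3, N2 and N6 back to C5, and the methyl group stands on N2. The left-hand side of each reaction holds this one molecule. The right-hand side holds two: dinitrogen, made up of N3 and N8, and an open chain in which the benzene ring carries C5, C5 is joined to N6, N6 to N2, and N2 bears the methyl group. Two ring bonds are gone, C5-N8 and N2-N3. The right-hand side shows two triple bonds, C5-N6 and N3-N8, and two formal charges, plus on N6 and minus on N2.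

The one group that is changed is the substituent on the benzene ring: an acetoxy group in the acetoxy member, a phenyl group in the phenyl member. On both sides of each reaction it stands ortho to the ring carbon that carries C5. It is attached to none of the labelled atoms and to no atom bonded to one of them.

Lower means more negative or less positive, and a lower member is named only where the two differ by more than 1.0 kcal/mol; neither the level nor the medium changes: each number is a reaction energy at B3LYP-D3(BJ)/def2-SVP in the gas phase; for both members the reaction energy is taken between the separate, relaxed molecules of the two sides, right-hand side less left-hand side; the structures of reactants and products were optimised once, at B3LYP-D3(BJ)/def2-SVP, and their harmonic frequencies come from that level too; each free energy is that of ideal gases at 1 atm and 298.15 K; both reactions split one molecule into two; the entropy gained with the new free motion enters only the free energy, with a minus sign.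

The acetoxy member has a reaction energy of 24.3 kcal/mol in electronic energy, the phenyl member one of 23.1 kcal/mol; the phenyl member's reaction energy is the lower of the two, by 1.2 kcal/mol.

For the reaction energy in free energy the calculation returns 9.1 kcal/mol for the acetoxy member and 7.5 kcal/mol for the phenyl member, so that the phenyl member lies 1.6 kcal/mol lower.

Subtracting the acetoxy member's reaction energy from the phenyl member's gives the energy of a formal exchange: the phenyl member's reaction forwards, the acetoxy member's backwards.

As the kind of energy changes, the acetoxy member's reaction energy shifts by -15.2 kcal/mol, the phenyl member's by -15.6 kcal/mol; the difference reads -1.2 kcal/mol in electronic energy and -1.6 kcal/mol in free energy and so changes by 0.4 kcal/mol.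

For 46 pairs from 46 reactions of the class, 0.3 kcal/mol is the median size of a difference's change, 16.2 kcal/mol that of a reaction energy's shift; in eight pairs out of ten the change is 0.9 kcal/mol or less; ranking is possible in electronic energy for 29 pairs: in free energy the ranking comes out the same in 23, opposite in none, too close to call in 6; this pair is part of that count.

If the pair is a new one of this class, no correction is applied: the difference in electronic energy is taken over in free energy, and eight times out of ten that misses by 0.9 kcal/mol or less; the lower member stays the lower in 23 of 29 pairs that can be ranked; the 0.3 kcal/mol of a difference compares with 16.2 kcal/mol for a reaction energy on its own: at least double; the 0.9 kcal/mol reflects how the differences scatter, not how accurate the harmonic treatment is.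

Carried over unchanged, this pair's difference would be off by 0.4 kcal/mol, within the 0.9 kcal/mol allowed; the phenyl member stays the lower member, in electronic energy and in free energy.

How often such an estimate holds was counted on some computed cases of the class; for further cases it may hold less often.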